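Study notes on one step, the reaction as drawn: `c1cc2c([CH:7]=[O:3])cc(-c3ccccc3)c-2ccc1C(N)=O.O=[C:1]([OH:5])[C@@H]1CCC[N:8]1[C:11]1=[CH:9]COCC1>>C(N)(c1ccc2-c(cc1)c([C@H:7]([OH:3])[C@H:9]1/[C:11](CCOC1)=[N+:8]1\CCC[C@H]1[C:1](=O)[O-:5])cc2-c1ccccc1)=O`.

The forecaster's first thought was that the enamine carbon C9 would attack the aldehyde carbon C7 and that the acid of the proline unit would hand H5 to O3. The forecaster pictured one concerted event through a cyclic arrangement. The step is an addition of a proline enamine to an aldehyde.

Reading the drawing: C7 is the aldehyde carbon and O3 is its oxygen. The aldehyde group stands on the five-membered ring of the fused ring system. C9 and C11 are the two carbons of the enamine double bond, and N8 is bonded to C11. H5 is the acid hydrogen, bonded to O5. C7-C9 and O3-H5 form, and H5-O5 breaks.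

For the barrier, the forecaster reasoned that the five-membered ring would donate strongly into the formyl group. It argued that this would make C7 a poorer electrophile than an ordinary aldehyde carbon. Attack should also cost this conjugation and should raise the barrier above that of an ordinary aldehyde. The forecaster thought the enamine a reasonably good nucleophile. The forecaster expected attraction between acid and carbonyl and dispersion contact with the large aromatic surface to offset much of the intrinsic barrier. It also judged that charge separation would find poor support in the gas phase. From these points it concluded that a positive net barrier should remain.

For the geometry, the forecaster judged the forming C7-C9 bond to be typical of concerted additions. It reasoned that the proton would have to neutralise the growing negative charge on O3 and that its transfer should be well advanced. The forecaster expected H5-O5 to be stretched, with the proton nearly shared and moving toward O3.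

Now the calculation. The origin of the geometries and energies is OrbMol v2, a neural network potential. For the energies, gas-phase electronic energy is meant, counted from the isolated molecules. The step comes with a reaction energy of -5.3 kcal/mol between the separated, relaxed molecules of the two sides. At the saddle point the reactants face a barrier that comes to 8.6 kcal/mol. The blind guess of 6.0 kcal/mol for the barrier turned out 2.6 kcal/mol too low. The path was followed from a single initial conformer.

On to the structures. For what follows, Wiberg bond orders were computed with GFN2-xTB. The carbon-carbon contact shows a C7-C9 distance of 1.57 Å at the path's product end and C7-C9 measuring 1.95 Å at the saddle. The guess of 1.95 Å for C7-C9 was right to the printed digit. The same picture has a C7-C9 bond order of 0.44.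

Turning to O3 and the proton, the optimised structures have O3-H5 of length 0.99 Å at the path's product end and O3-H5 measuring 1.41 Å in the transition structure. The bond orders around H5 come to an O3-H5 bond order of 0.22 and an H5-O5 bond order of 0.62. The enamine unit has a C11-C9 bond order of 1.31 and an N8-C11 bond order of 1.39. The aldehyde and acid groups carry a C7-O3 bond order of 1.38 and an O5-C1 bond order of 1.26.

That brings up the acid's own bond to its proton, with H5-O5 of length 0.98 Å at the path's start and H5-O5 measuring 1.06 Å in the transition state. The forecast of 1.20 Å for H5-O5 proved 0.14 Å too long. The potential stands in for ωB97M-V with def2-TZVPD. To match DFT on similar steps, the energy of the saddle point was lowered by three tenths of a kcal/mol. Zero-point energy is missing from the electronic energies, and a hydrogen moves in this step.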